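Exam question: for the step `C[CH:7]=[N+:4]=[N-:5].C[C:3]#[C:1]C>>C[C@@H:7]1[N:4]=[N:5][C:1](C)=[C:3]1C`, what barrier and what reaction energy does each of four levels of theory give, and how far does each barrier lie from the one at the level of the geometry?

In `C[CH:7]=[N+:4]=[N-:5]`, C7 carries a methyl group and one hydrogen and is bonded to N4, the central nitrogen, and N5 stands at the end of the chain. In `C[C:3]#[C:1]C`, a methyl group sits on each of the alkyne carbons C3 and C1. The product `C[C@@H:7]1[N:4]=[N:5][C:1](C)=[C:3]1C` shows what must change: two bonds form, C7-C3 and N5-C1, and a ring of five atoms closes. C7-N4 drops to a single bond, and C3-C1, a triple bond on the left of the arrow, is drawn double on the right.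

As drawn, from left to right, this step is a 1,3-dipolar cycloaddition of a diazo compound to an alkyne.

The saddle point, where the reacting atoms form a ring of five atoms, was optimised at B3LYP-D3(BJ)/def2-SVP, and so were the minima on both sides. Every other level here is a single point on those structures.

How high is the saddle point, and what energy lies between the two sides? Unless the sentence names something else, read every energy as electronic energy at B3LYP-D3(BJ)/def2-SVP in the gas phase and every barrier as measured from the separated molecules. The calculation gives a 15.0 kcal/mol barrier in electronic energy above the separated molecules at B3LYP-D3(BJ)/def2-SVP in the gas phase. Beside it stands a reaction energy of -54.4 kcal/mol in electronic energy between the separate, relaxed molecules of the two sides at B3LYP-D3(BJ)/def2-SVP in the gas phase.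

What do the numbers become with another basis set and the functional kept? The single points yield a 17.0 kcal/mol barrier in electronic energy above the separated molecules at B3LYP-D3(BJ)/def2-TZVP//B3LYP-D3(BJ)/def2-SVP in the gas phase. For the two sides they yield a reaction energy of -50.1 kcal/mol in electronic energy between the separate, relaxed molecules of the two sides at B3LYP-D3(BJ)/def2-TZVP//B3LYP-D3(BJ)/def2-SVP in the gas phase. From B3LYP-D3(BJ)/def2-SVP to B3LYP-D3(BJ)/def2-TZVP//B3LYP-D3(BJ)/def2-SVP the barrier, counted from the separated molecules, rises by 2.0 kcal/mol; both barriers are in electronic energy in the gas phase.

And with another functional and the basis set of the geometry? Here the saddle point lies at an 18.1 kcal/mol barrier in electronic energy above the separated molecules at ωB97X-D/def2-SVP//B3LYP-D3(BJ)/def2-SVP in the gas phase. The two sides stand at a reaction energy of -60.5 kcal/mol in electronic energy between the separate, relaxed molecules of the two sides at ωB97X-D/def2-SVP//B3LYP-D3(BJ)/def2-SVP in the gas phase. From B3LYP-D3(BJ)/def2-SVP to ωB97X-D/def2-SVP//B3LYP-D3(BJ)/def2-SVP the barrier, counted from the separated molecules, rises by 3.1 kcal/mol; both barriers are in electronic energy in the gas phase.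

And with that second functional and a different basis set? The single points return an 18.4 kcal/mol barrier in electronic energy above the separated molecules at ωB97X-D/6-311+G(d,p)//B3LYP-D3(BJ)/def2-SVP in the gas phase. For the two sides, the calculation arrives at a reaction energy of -58.6 kcal/mol in electronic energy between the separate, relaxed molecules of the two sides at ωB97X-D/6-311+G(d,p)//B3LYP-D3(BJ)/def2-SVP in the gas phase. From B3LYP-D3(BJ)/def2-SVP to ωB97X-D/6-311+G(d,p)//B3LYP-D3(BJ)/def2-SVP the barrier, counted from the separated molecules, rises by 3.4 kcal/mol; both barriers are in electronic energy in the gas phase.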